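Seen from the structures alone, the first thought would be that the two reacting ends are unequal. The step is drawn as `CC(C)/[CH:6]=[S+:3]/[O-:1].C[C:9](C(F)(F)F)=[CH2:4]>>CC(C)[C@@H:6]1[S:3][O:1][CH2:4][C@@:9]1(C)C(F)(F)F`. The step drawn here, read from left to right, is a 1,3-dipolar cycloaddition of a sulfine (a thiocarbonyl oxide) to an alkene. Partner A is `CC(C)/[CH:6]=[S+:3]/[O-:1]`, which bears O1, S3 and C6, and partner B is `[CH2:4]=[C:9](C)C(F)(F)F`, which bears C4 and C9. The new bonds C6-C9 and O1-C4 form, and they close a five-membered ring of C6, S3, O1, C4 and C9. C9 bears a methyl and a trifluoromethyl group, C6 bears an isopropyl group, and C4 is a methylene end.

How would the two new bonds compare at the transition state? The forecaster reasoned that both would form in one step but to unequal extents. The forecaster expected the negatively charged O1 to reach the terminal carbon C4 readily. It reasoned that the trifluoromethyl group would draw the low-lying acceptor orbital to C4. The forecaster argued that C6-C9 should lag, because C9 would be on its way to a quaternary carbon and C6 would bring its isopropyl group into the approach. The carbon-oxygen distance was expected to be the tighter one and the carbon-carbon distance to stay clearly longer.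

What would set the height of the barrier? The forecaster expected it to reflect a dipole of no special reactivity, an alkene only mildly activated and a quaternary centre in the making.

And where on the path would the transition state stand? The forecaster concluded that it would be central, with bonds partly formed and far from their product lengths.

Now the saddle point itself. In the calculation the reacting atoms form a ring of five atoms in an endo arrangement, and along the path the bonds change in one stage. Endo and exo go by the alkene's methyl group here, and not by its trifluoromethyl group.

Start with the carbon-carbon contact. The optimised structure has C6-C9 measuring 2.34 Å at the transition state. The forecast of 2.40 Å for C6-C9 was 0.06 Å too long, which counts as a hit.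

On the carbon-oxygen side, the same structure has O1-C4 measuring 2.00 Å, and the forecast of 2.02 Å for O1-C4 was 0.02 Å too long, which counts as a hit. The ring of the product then shows C6-C9 measuring 1.56 Å at the product end of the path and O1-C4 measuring 1.42 Å.

How far have the bonds come at the saddle point? Bond orders are Wiberg bond orders in the IAO basis and charges are IAO charges, at B3LYP-D3(BJ)/def2-SVP. Across the two partners the calculation finds a net charge of -0.01 e on partner A at the transition state and a net charge of 0.01 e on partner B at the transition state. The two new bonds show a bond order of 0.34 for C6-C9 at the transition state and a bond order of 0.41 for O1-C4. The three other changing bonds carry a bond order of 1.34 for C6-S3, a bond order of 1.45 for C9-C4 and a bond order of 1.11 for S3-O1. C6-C9 has made 35% of its change in bond order, and O1-C4 has made 41% of its change in bond order. On average the two forming bonds stand at 38% of their change in bond order, with a synchronicity of 0.91 at the transition state. The blind forecast that the transition state would be central does not hold: the transition state is early.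

That leaves the energy. What follows is enthalpy at ωB97X-D/def2-TZVP on geometries from B3LYP-D3(BJ)/def2-SVP in the gas phase wherever nothing else is named, with each barrier counted from the separated molecules. For the whole step the calculation arrives at a reaction energy of -24.1 kcal/mol in enthalpy between the separate, relaxed molecules of the two sides at ωB97X-D/def2-TZVP//B3LYP-D3(BJ)/def2-SVP in the gas phase. With the saddle point and the minima on both sides kept as optimised at B3LYP-D3(BJ)/def2-SVP, the barrier in enthalpy above the separated molecules in the gas phase comes to 9.3 kcal/mol at B3LYP-D3(BJ)/def2-SVP, 19.1 kcal/mol at PBE0-D3(BJ)/def2-TZVP, 18.0 kcal/mol at ωB97X-D/6-311+G(d,p), 14.2 kcal/mol at ωB97X-D/def2-SVP and 24.8 kcal/mol at ωB97X-D/def2-TZVP. The blind forecast of 22.0 kcal/mol for the barrier in enthalpy above the separated molecules at ωB97X-D/def2-TZVP//B3LYP-D3(BJ)/def2-SVP in the gas phase was 2.8 kcal/mol too low.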